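`CC(=O)[CH:9]=[N+:5]=[N-:1].CCOC(=O)C[C:4]#[CH:6]>>CCOC(=O)C[C:4]1=[CH:6][C@@H:9](C(C)=O)[N:5]=[N:1]1`

`CC(=O)[CH:9]=[N+:5]=[N-:1].c1cc(C[C:4]#[CH:6])co1>>CC(=O)[C@@H:9]1[N:5]=[N:1][C:4](Cc2ccoc2)=[CH:6]1`

Taken from left to right as drawn, the one reaction is a 1,3-dipolar cycloaddition of a diazo compound to an alkyne and so is the other.

Both reactions share one left-hand partner, the diazo compound, whose carbon C9 carries a hydrogen and an acetyl group and is bonded to N5, with N1 at the end of the chain; N5 bears a formal positive charge and N1 a formal negative one. The other left-hand molecule is in each case a terminal alkyne with C6 as its end carbon and C4 as its inner one, and C4 carries a methylene group. On the right-hand side of each reaction stands one neutral molecule with a five-membered ring of C9, N5, N1, C4 and C6. The right-hand side has two bonds that the left-hand side lacks, C9-C6 and N1-C4. No bond between two atoms is gone: C9-N5 drops to a single bond, and C6-C4 drops from a triple to a double bond. The formal charges on N5 and N1 are gone. The one group changed is the substituent on that methylene carbon: an ethoxycarbonyl group in the ethoxycarbonyl member, a 3-furyl group in the 3-furyl member. On both sides the methylene carbon stands between this group and C4.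

Structures are not part of the comparison: reactants and products are those optimised at B3LYP-D3(BJ)/def2-SVP for both levels; the four reaction energies are electronic energies, computed for the gas phase; right-hand side less left-hand side, taken between the separate, relaxed molecules of the two sides: that is either member's reaction energy; which member has the lower, that is the more negative, reaction energy is said only for differences above 1.0 kcal/mol. At B3LYP-D3(BJ)/def2-SVP, -50.0 kcal/mol is computed as the reaction energy of the ethoxycarbonyl member, -48.6 kcal/mol as that of the 3-furyl member, so that the ethoxycarbonyl member lies 1.4 kcal/mol lower. The ethoxycarbonyl member's reaction energy at ωB97M-V/def2-TZVP amounts to -52.3 kcal/mol, the 3-furyl member's to -51.3 kcal/mol: a difference of 1.0 kcal/mol, too close to call. The 3-furyl member's reaction energy less the ethoxycarbonyl member's equals the energy of an exchange on paper, in which the 3-furyl member's reaction runs forwards and the ethoxycarbonyl member's backwards. The shifts from B3LYP-D3(BJ)/def2-SVP to ωB97M-V/def2-TZVP are -2.3 kcal/mol (the ethoxycarbonyl member) and -2.7 kcal/mol (the 3-furyl member): the difference goes from +1.4 kcal/mol to +1.0 kcal/mol, a change of 0.4 kcal/mol. Within the class (329 counted pairs from 315 reactions), the median shift of a reaction energy is 2.5 kcal/mol in size, the median change of a difference 0.5 kcal/mol; eight in ten differences change by 1.6 kcal/mol or less; of 261 pairs with a lower member at B3LYP-D3(BJ)/def2-SVP, that member is still the lower at ωB97M-V/def2-TZVP in 236, the other one in 6, and the call is too close in 19; this pair was itself counted. On a further pair from this class, no correction is applied: the difference at B3LYP-D3(BJ)/def2-SVP is taken over at ωB97M-V/def2-TZVP, and eight times out of ten that misses by 1.6 kcal/mol or less; the lower member stays the lower in 236 of 261 pairs that can be ranked; one reaction energy alone shifts by 2.5 kcal/mol in the median, at least double the 0.5 kcal/mol of a difference; whether either level is right in itself, these counts do not say. This pair's own difference changes by 0.4 kcal/mol between the two settings, within the rule's 1.6 kcal/mol; and a ranking is possible at B3LYP-D3(BJ)/def2-SVP (the ethoxycarbonyl member lower) but not at ωB97M-V/def2-TZVP.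

How often such an estimate holds was counted on some computed cases of the class; for further cases it may hold less often.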